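`CC(=O)[N-:8]/[N+:2](C)=[N:3]/C(F)(F)F.C[CH:9]=[CH2:6]`

Two bonds to make, N3-C9 and N8-C6, and no atom leaves anywhere in this step: `CC(=O)[N-:8]/[N+:2](C)=[N:3]/C(F)(F)F.C[CH:9]=[CH2:6]>>CC(=O)[N:8]1[N:2](C)[N:3](C(F)(F)F)[C@@H:9](C)[CH2:6]1`.

The step drawn here, read from left to right, is a 1,3-dipolar cycloaddition of an azimine to an alkene.

The left side holds two molecules. The azimine `CC(=O)[N-:8]/[N+:2](C)=[N:3]/C(F)(F)F` is an open chain of three nitrogens, N8, N2 and N3. N8 carries an acetyl group and a formal negative charge; N2, the middle atom, carries a methyl group and a formal positive charge; N3 carries a trifluoromethyl group and is double-bonded to N2. The alkene `[CH2:6]=[CH:9]C` is propene: C9 bears a methyl group and one hydrogen, and C6 is a methylene end. On the right stands one molecule, `CC(=O)[N:8]1[CH2:6][C@H:9](C)[N:3](C(F)(F)F)[N:2]1C`, a saturated five-membered ring made of the three nitrogens and the two alkene carbons. N3-C9 is a new bond, joining the trifluoromethyl-bearing nitrogen to the methyl-bearing carbon. N8-C6 is the other new bond, joining the acetyl-bearing nitrogen to the methylene carbon. N3-N2 drops to a single bond, and C9-C6 drops to a single bond. Both formal charges are gone from the product. C9 is now a stereocentre, drawn as one configuration.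

A reaction energy is the difference between the separate, relaxed molecules of the two sides; one set of geometries, optimised at B3LYP-D3(BJ)/def2-SVP, serves both levels; electronic energies in the gas phase are used throughout.

From B3LYP/def2-SVP to B3LYP-D3(BJ)/def2-SVP this step's reaction energy goes from -45.3 kcal/mol to -53.8 kcal/mol: the reaction energy shifts by -8.5 kcal/mol.

In this class, with 232 steps counted, the median shift is -9.4 kcal/mol and eight of ten fall between -10.9 kcal/mol and -7.8 kcal/mol; this step, one of those counted, lies inside that span.

For a further step of this class, take 9.4 kcal/mol off its reaction energy at B3LYP/def2-SVP to estimate the one at B3LYP-D3(BJ)/def2-SVP; the margin is 1.6 kcal/mol (how far the span above reaches from its median); it is the shift's spread that the margin measures: how near either level comes to the true value is another matter.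

Worked on this step, -45.3 kcal/mol less 9.4 kcal/mol makes -54.7 kcal/mol, against -53.8 kcal/mol at B3LYP-D3(BJ)/def2-SVP, a gap of 0.9 kcal/mol, inside the margin.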